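The purine ring system, a pyrimidine ring fused to an imidazole ring, stays whole on both sides of the step, and the benzyl group stays on its imidazole nitrogen. Neither takes part in the change. The whole event belongs to the metal and to the vinyl group attached to the pyrimidine ring. The step leads from a cobalt hydride holding vinylpurine side-on to the cobalt alkyl complex made from it: `[CoH:1]<-1(<-[C-:4]#[O+])(<-[P:5](C)(C)C)(<-[C-]#[O+])<-[CH:6](c2ncnc3c2ncn3Cc2ccccc2)=[CH2:3]1>>[Co:1]([CH2:3][CH2:6]c1c2c(ncn1)n(Cc1ccccc1)cn2)(<-[C-]#[O+])(<-[P:5](C)(C)C)<-[C-:4]#[O+]`. The step is a hydride shift from cobalt to the inner carbon of a bound alkene. Reading the start, H1 is bonded to Co1, and the alkene carbons C6 and C3 are held side-on by Co1, with C6 the one attached to the purine. In the starting complex Co1 bears trimethylphosphine and two carbon monoxide ligands. OrbMol v2 (a neural network potential) provided the energies and structures; OrbMol v2 approximates ωB97M-V/def2-TZVPD, and a small network trained at that level on similar steps corrected energies and geometries alike. At the end, C3 is bonded to Co1, and C6 carries the former H1 between C3 and the purine. C6-H1 forms while Co1-H1 and Co1-C6 turn into an agostic contact. The drawing omits it, but at the end H1 and C6 are still held by Co1, an agostic contact.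

The drawing leaves some matters open. Does the alkene have to turn before H1 can travel? At the start the alkene is already lined up with the bond from Co1 to H1. Where does the phosphine stand relative to the moving hydrogen? At the start P5 stands opposite H1 on Co1, and at the end it still stands opposite H1. Which spin state applies? The complex was treated as a singlet throughout.

Now the shape, starting with the hydrogen in transit. At the outset Co1-H1 is 1.48 Å, at the top 1.50 Å, at the finish 1.61 Å. At the top C6-H1 is 1.58 Å, at the finish 1.25 Å. At the top Co1-C6 reads 2.11 Å; it is 2.15 Å at the outset and 2.13 Å at the finish. The alkene unit comes next. At the top C6-C3 reads 1.41 Å; it is 1.38 Å at the outset and 1.47 Å at the finish. Co1-C3 moves from 2.05 Å at the top to 1.97 Å at the finish. The ligands on cobalt move along with these atoms. Co1-P5 goes from 2.18 Å at the outset to 2.15 Å at the top and to 2.13 Å at the finish. Co1-C4 moves from 1.76 Å through 1.78 Å at the top to 1.81 Å.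

The energies end the walk. Barriers are counted from the first minimum, as gas-phase electronic energy. The step passes over a barrier that comes to 5.0 kcal/mol. The barrier belongs to a single starting conformer. The step ends 3.6 kcal/mol above its start, which leaves 1.4 kcal/mol for the reverse step. What margin belongs to these energies? One barrier of the step, forward or back, lies near the error of the method. Zero-point energy is not part of the electronic energies, and a hydrogen moves in this step. What lies outside this walk? Forms with the ligands rearranged were not computed. No other reactive group of the molecule was tested. The drawing fixed which carbon ends on cobalt, and the calculation did not choose it.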